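`CC1(C)[N:2]([CH3:1])[CH2:7]1`

How much does the barrier of this step differ between two kinds of calculation, and what do I allow for on the next step like it?

Start with the drawing. A methyl group, C1, sits on the ring nitrogen N2, and next to N2 stands the ring carbon C7, a methylene carbon that bears H7 and one further hydrogen: `CC1(C)[N:2]([CH3:1])[CH2:7]1>>CC1(C)[N+:2]([CH2-:1])=[CH:7]1.[H][H]`. A hydrogen-hydrogen bond forms, two carbon-hydrogen bonds break and a carbon-nitrogen single bond becomes a double bond: this pattern the step shares with the other members of its class, steps that start from one molecule, all from two public data sets, all recomputed alike. The class takes in which changing bonds share an atom and leaves out all else in a structure; in size the members go up to 7 non-hydrogen atoms.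

The reactant, `[CH3:1][N:2]1[CH2:7]C1(C)C`, is a three-membered ring of N2, C7 and one further carbon, and that carbon carries two methyl groups. N2 bears three carbons. The two departing hydrogens stand on different carbons, H1 on C1 and H7 on C7, and N2 links those two carbons. The bonds C1-H1 and C7-H7 break and the new bond H1-H7 forms; the two hydrogens leave as one molecule of dihydrogen, `[H][H]`. New in the other product, `[CH2-:1][N+:2]1=[CH:7]C1(C)C`, is a double bond between the ring nitrogen and its ring neighbour that gave up H7. N2 now bears a formal positive charge, C1, a methylene end, a formal negative charge, and C7 one hydrogen.

Geometries from B3LYP-D3(BJ)/def2-SVP; on them electronic energies in the gas phase, barriers from the minimum at the reactant end of the path. From B3LYP-D3(BJ)/def2-SVP to ωB97M-V/def2-TZVP this step's barrier goes from 81.1 kcal/mol to 89.5 kcal/mol: by +8.4 kcal/mol. For that change the class's median is +8.4 kcal/mol over 49 steps computed alike; eight of ten lie between +6.3 kcal/mol and +10.4 kcal/mol; this step lies inside that span. The barrier at ωB97M-V/def2-TZVP of a next step computed alike is estimated by its barrier at B3LYP-D3(BJ)/def2-SVP with the class's median added, give or take 2.1 kcal/mol: of the steps counted, eight of ten or more bear that out. For this step the sum of 81.1 kcal/mol and the median is 89.5 kcal/mol; the barrier at ωB97M-V/def2-TZVP is 89.5 kcal/mol, 0.0 kcal/mol away, within the allowance; without the median the distance is 8.4 kcal/mol. The 49 steps counted include this step.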